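For the step `Br[C:8]#[N+:9][O-:6].N#CCOC(=O)[CH:4]=[CH2:3]>>N#CCOC(=O)[C@@H:4]1[O:6][N:9]=[C:8](Br)[CH2:3]1`, what barrier does the calculation give, where does this step stand among the steps of its class, and what is to be allowed for on a next step of that class? In `[O-:6][N+:9]#[C:8]Br`, a bromine atom sits on C8, and C8 is joined by a triple bond to N9; N9 bears a formal positive charge and is bonded to O6, which bears a formal negative charge. In `[CH2:3]=[CH:4]C(=O)OCC#N`, the ester group sits on C4 through its carbonyl carbon, and C4 also carries one hydrogen. C3, at the other end of the carbon-carbon double bond, is a methylene end with two hydrogens. The ester oxygen carries a methylene group, and that group bears the cyano group. The step drawn here, read from left to right, is a 1,3-dipolar cycloaddition of a nitrile oxide to an alkene.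

The reacting atoms are C8, N9 and O6 of the nitrile oxide and C3 and C4 of the alkene. Two bonds form: C8-C3 joins the carbon end of the nitrile oxide to the methylene end of the alkene, and O6-C4 joins the oxygen end to the carbon that bears the ester group. C8-N9 drops to a double bond, and C3-C4 drops to a single bond. The formal charges on N9 and O6 are absent from the drawn product. New in `N#CCOC(=O)[C@H:4]1[CH2:3][C:8](Br)=[N:9][O:6]1` is a ring of five atoms, in which C8 bears the bromine atom, C3 is a methylene group, and C4 bears the ester group and one hydrogen and is drawn with a defined configuration.

Electronic energies in the gas phase, barriers from the separated molecules; both levels on geometries from B3LYP-D3(BJ)/def2-SVP. This step's barrier reads 2.3 kcal/mol at B3LYP-D3(BJ)/def2-SVP and 4.3 kcal/mol at B3LYP-D3(BJ)/def2-TZVP, a move by +2.0 kcal/mol. The class's own record, 1,453 steps computed alike: a median move of +2.9 kcal/mol, eight of ten from +2.1 kcal/mol to +4.0 kcal/mol: this step lies under the lower end of that span. Add the class's median to a barrier at B3LYP-D3(BJ)/def2-SVP: in eight of ten or more of these steps the sum lay within 1.1 kcal/mol of the barrier at B3LYP-D3(BJ)/def2-TZVP; on a next step of the class allow for as much. For this step too the sum came within the allowance: 5.2 kcal/mol, 0.9 kcal/mol from its barrier at B3LYP-D3(BJ)/def2-TZVP.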